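Of the bonds to be made and broken in `CC(=O)C[C@:7]1([N:8](C)C)[N:2]=[N:4]1>>CC(=O)C[C:7][N:8](C)C.[N:2]#[N:4]`, the two that break are C7-N2 and C7-N4. The step drawn here, read from left to right, is a loss of dinitrogen from a diazirine to a carbene.

What does the reactant look like? It is `CC(=O)C[C:7]1([N:8](C)C)[N:2]=[N:4]1`, a three-membered ring of C7, N2 and N4 with a double bond drawn between N2 and N4. Each of the two nitrogen atoms of the ring has the ring as its whole set of bonds, and it carries no substituent. The drawing shows no formal charge on any atom.

What sits on C7? This ring carbon has four bonds and carries no hydrogen. Two of them are C7-N2 and C7-N4. The third is C7-N8, to the nitrogen of a dimethylamino group. The fourth goes to a methylene carbon, and this methylene carbon is joined to a ketone carbonyl carbon that bears a methyl group.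

Which bonds keep their drawn form? C7-N8 is drawn as a single bond on both sides of the arrow. The ketone group, its methyl group, the methylene carbon and the two methyl groups on N8 are drawn alike on both sides too.

What is new on the right of the arrow? The three-membered ring is gone, and N2 and N4 leave as the separate molecule `[N:2]#[N:4]`, in which N2-N4 rises to a triple bond. The other product is `CC(=O)C[C:7][N:8](C)C`, where C7 now bears just two neighbours, N8 and the methylene carbon.

The geometries come from B3LYP-D3(BJ)/def2-SVP; the barriers, electronic energies in the gas phase, count from the reactant at its lowest located minimum. Between B3LYP/def2-SVP and B3LYP-D3(BJ)/def2-SVP this step's barrier moves by +0.7 kcal/mol: from 15.8 kcal/mol to 16.5 kcal/mol. The 56 steps of its class computed alike show -0.2 kcal/mol in the median for that change, eight of ten between -0.9 kcal/mol and +0.7 kcal/mol: this step lies at the upper edge of that span. A small median move, -0.2 kcal/mol: what counts on a next step of this class computed alike is the allowance, 0.9 kcal/mol around the barrier at B3LYP/def2-SVP with the median added: it held in eight of ten or more of these steps. For this step too the sum came within the allowance: 15.6 kcal/mol, 0.9 kcal/mol from its barrier at B3LYP-D3(BJ)/def2-SVP; with nothing added the two barriers lie 0.7 kcal/mol apart; this step is itself among the 56 steps counted.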